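I start with the ring of atoms in which the bonds change. To find it I need the step as drawn: `C/[CH:5]=[CH:2]/[CH:1]=[CH2:3].COC[C:8](C)=[S:6]>>COC[C@@:8]1(C)[C@@H:5](C)[CH:2]=[CH:1][CH2:3][S:6]1`. The step drawn here, read from left to right, is a hetero-Diels-Alder reaction of a diene with a thiocarbonyl compound. I walk round the ring at the saddle point: C5, C2, C1, C3, S6, C8. That makes six reacting atoms.

Now the bonds. C5-C8 forms. C3-S6 forms. Those are the two new bonds, and they close the ring of the product. C8-S6 drops to a single bond. C5-C2 drops to a single bond. C1-C3 drops to a single bond. C2-C1 rises to a double bond.

Now the groups. C5 carries a methyl group. C8 carries a methyl group and the methoxymethyl group. The transition state is endo, with the methoxymethyl group as the reference.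

I settle the geometry next. The saddle point and the minima on both sides were optimised at B3LYP-D3(BJ)/def2-SVP in the gas phase. Every other level here is a single point on those geometries. I have three questions. How high is the barrier at the level of the geometry? What do the other levels give for this saddle point? How far does each one sit from the first value?

One convention comes now: energies are given in electronic energy at B3LYP-D3(BJ)/def2-SVP in the gas phase and a barrier is counted from the separated molecules, unless something else is named.

I begin at the geometry's own level. In the calculation the two molecules cross a barrier that comes to 6.5 kcal/mol in electronic energy above the separated molecules at B3LYP-D3(BJ)/def2-SVP in the gas phase. The step as a whole carries a reaction energy of -36.7 kcal/mol in electronic energy between the separate, relaxed molecules of the two sides at B3LYP-D3(BJ)/def2-SVP in the gas phase. I take those two values as my reference.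

Next comes B3LYP-D3(BJ)/6-31G(d): I keep the functional and change the basis set. On those geometries the calculation gives a barrier that comes to 6.7 kcal/mol in electronic energy above the separated molecules at B3LYP-D3(BJ)/6-31G(d)//B3LYP-D3(BJ)/def2-SVP in the gas phase. For the two sides it gives a reaction energy of -35.7 kcal/mol in electronic energy between the separate, relaxed molecules of the two sides at B3LYP-D3(BJ)/6-31G(d)//B3LYP-D3(BJ)/def2-SVP in the gas phase. In electronic energy in the gas phase, the change from B3LYP-D3(BJ)/def2-SVP to B3LYP-D3(BJ)/6-31G(d)//B3LYP-D3(BJ)/def2-SVP moves the barrier, counted from the separated molecules, by 0.2 kcal/mol: the two values count as about the same.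

Then comes PBE0-D3(BJ)/def2-TZVP: I change the functional and the basis set. This saddle point now stands at a barrier that comes to 8.6 kcal/mol in electronic energy above the separated molecules at PBE0-D3(BJ)/def2-TZVP//B3LYP-D3(BJ)/def2-SVP in the gas phase. The two sides come to a reaction energy of -40.9 kcal/mol in electronic energy between the separate, relaxed molecules of the two sides at PBE0-D3(BJ)/def2-TZVP//B3LYP-D3(BJ)/def2-SVP in the gas phase. In electronic energy in the gas phase, the change from B3LYP-D3(BJ)/def2-SVP to PBE0-D3(BJ)/def2-TZVP//B3LYP-D3(BJ)/def2-SVP raises the barrier, counted from the separated molecules, by 2.1 kcal/mol.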